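`C[C:5](=[O:9])[C:1](c1cccnc1)=[C:8]=[O:10].CO[C:2]#[CH:7]>>CO[c:2]1[o:9][c:5](C)[c:1](-c2cccnc2)[c:8](=[O:10])[cH:7]1`

`CCC[C:1](=[C:8]=[O:10])[C:5](C)=[O:9].CO[C:2]#[CH:7]>>CCC[c:1]1[c:8](=[O:10])[cH:7][c:2](OC)[o:9][c:5]1C`

Read from left to right, both reactions drawn here are of one class: each is a [4+2] cycloaddition of an alpha-oxoketene with an alkyne to a 4H-pyran-4-one.

In the 3-pyridyl member and the propyl member alike, the alkyne is methoxyacetylene, with the methoxy group on C2 and a hydrogen on the terminal carbon C7. The other partner carries, in each case, a ketene unit in which C8 is doubly bonded to both C1 and O10. An acetyl group also stands on C1; its carbonyl carbon is C5, its carbonyl oxygen is O9, and C5 bears a methyl group. Two bonds form in both reactions, O9-C2 and C8-C7, and none is drawn as breaking. O9-C5 drops to a single bond, C1-C8 drops to a single bond, and C5-C1 rises to a double bond. C2-C7, the triple bond of the alkyne, becomes a bond of the new ring. The two members differ in one group, the one on C1: a 3-pyridyl ring, joined through a ring carbon, in the 3-pyridyl member, and a straight propyl chain in the propyl member. C1 takes part in neither new bond, and it is bonded directly to C8, which receives one of them. Each product is a pyranone, a six-membered ring that holds one oxygen atom. There, C2 bears the methoxy group, C5 the methyl group, C1 the varied group, and C8 the carbonyl oxygen O10.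

The barriers are told in electronic energy, all of them at B3LYP-D3(BJ)/def2-SVP; no lower barrier is named where the two lie within 1.0 kcal/mol; either member's barrier starts from the separated molecules; the geometries come from the gas phase for both media.

For the 3-pyridyl member the barrier in the gas phase is 5.6 kcal/mol, for the propyl member it is 7.2 kcal/mol, a gap of 1.6 kcal/mol with the 3-pyridyl member as the lower.

The 3-pyridyl member comes to a barrier of 6.9 kcal/mol in a conductor-like polarizable continuum model of toluene, the propyl member to one of 8.7 kcal/mol; between the two lies a gap of 1.8 kcal/mol, the 3-pyridyl member being the lower.

The change from the gas phase to the conductor-like model of toluene moves the 3-pyridyl member's barrier by +1.3 kcal/mol and the propyl member's by +1.5 kcal/mol: the gap (the propyl member's barrier less the 3-pyridyl member's) goes from +1.6 kcal/mol to +1.8 kcal/mol and so moves by 0.2 kcal/mol.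

For the 299 pairs counted in this class, which 216 reactions make up, the same change of medium moves a barrier by 1.4 kcal/mol in the median and a pair's gap by 0.2 kcal/mol, sizes without sign; eight of ten gaps move by 0.4 kcal/mol or less; among the 196 pairs with a called gap in the gas phase the order is the same in the conductor-like model of toluene for 181, the other way round for none and too close to call for 15; this pair is one of those counted.

Should a further pair of this class come up, the gap in the gas phase carries over to the conductor-like model of toluene as it is, within 0.4 kcal/mol in eight cases of ten; a single barrier is another matter: its median move, 1.4 kcal/mol, is at least twice the gap's, 0.2 kcal/mol; the 0.4 kcal/mol comes from the spread of the gaps' moves and holds nothing of the error of the continuum model.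

Here the gap moves by 0.2 kcal/mol and so lies within the 0.4 kcal/mol that eight of ten keep; and the order stands: the lower barrier is the 3-pyridyl member's in the gas phase and in the conductor-like model of toluene.

How often such an estimate holds was counted on some computed cases of the class; for further cases it may hold less often.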